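Which bonds are made and broken in `CC[C@@H:5](C)[C:7](=O)[CH:6]=[N+:2]=[N-:4]>>CC[C@@H:5](C)[CH:6]=[C:7]=O.[N:2]#[N:4]`, and how do the two sides of the step compare?

As drawn, from left to right, this step is a Wolff rearrangement.

C5-C6 forms, while C5-C7 and C6-N2 break. The reactant side is one molecule, the diazo ketone `CC[C@@H:5](C)[C:7](=O)[CH:6]=[N+:2]=[N-:4]`, in which the carbonyl carbon C7 is bonded to C5 and to the diazo carbon C6. C5, a stereocentre, carries an ethyl group, a methyl group and one hydrogen. C6 carries one hydrogen and the diazo unit, where N2 bears a formal positive charge, N4 bears a formal negative charge, and the two nitrogens are joined by a double bond. The product side is two molecules, the ketene `CC[C@@H:5](C)[CH:6]=[C:7]=O` and dinitrogen `[N:2]#[N:4]`. In the ketene, C5 is bonded to C6, and C7-C6 rises to a double bond, which puts C7 between two double bonds, one to C6 and one to oxygen. In dinitrogen, N2 and N4 are joined by a triple bond and neither atom bears a formal charge.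

Geometries, harmonic frequencies and energies are all computed at B3LYP-D3(BJ)/def2-SVP in the gas phase; the class is one in which one molecule becomes two; for both reaction energies the reactant side's energy is taken off the product side's: a difference between the separate, relaxed molecules of the two sides; 298.15 K, every species an ideal gas at 1 atm. This step has an electronic reaction energy of -21.6 kcal/mol; in free energy it stands at -33.8 kcal/mol: a correction of -12.2 kcal/mol. One molecule ends as two, so vibration has turned into free motion: the entropy term alone comes to -10.1 kcal/mol; beside the entropy term stands -2.1 kcal/mol of zero-point energy and thermal enthalpy. For the 8,144 computed steps of whatever class in which one molecule becomes two, the largest with 24 non-hydrogen atoms, the median correction is -15.1 kcal/mol, four in five from -17.1 kcal/mol to -13.3 kcal/mol; a step of an unknown class can go by this: take 15.1 kcal/mol off its electronic reaction energy, give or take 2.0 kcal/mol. The margin is too narrow for some kinds of splitting, though, which take off about 18 kcal/mol. Narrowed to this class (110 counted steps) the median correction is -12.7 kcal/mol and four in five fall between -13.3 kcal/mol and -12.1 kcal/mol; the step told here stands inside that range. With the class known, take 12.7 kcal/mol off a further step's electronic reaction energy to get the one in free energy, with a margin of 0.6 kcal/mol (how far that range reaches from its median); a margin here is on the correction alone, not on the reaction energy's own accuracy. Worked on this step, the rule by the count of molecules gives -36.7 kcal/mol; computed: -33.8 kcal/mol; 2.9 kcal/mol apart, outside the count's margin of 2.0 kcal/mol. Worked with the class's median, -21.6 kcal/mol less 12.7 kcal/mol comes to -34.3 kcal/mol, 0.5 kcal/mol from the computed -33.8 kcal/mol, inside the class's margin of 0.6 kcal/mol; on this step the class's rule is the closer of the two. B3LYP-D3(BJ)/def2-SVP puts this step's electronic reaction energy too high: on the same geometries ωB97M-V/def2-TZVP gives -32.5 kcal/mol.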